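`[CH:1]#[N+:7][CH2-:8].COC[C:4]#[CH:9]>>COC[C:4]1=[CH:9][CH2:8][N:7]=[CH:1]1`

`[CH:1]#[N+:7][CH2-:8].CC(C)[C:4]#[CH:9]>>CC(C)[C:4]1=[CH:9][CH2:8][N:7]=[CH:1]1`

Read from left to right, both reactions drawn here are of one class: each is a 1,3-dipolar cycloaddition of a nitrile ylide to an alkyne.

In both reactions the ylide is the same chain of three atoms: the terminal carbon C1, the nitrogen N7 with a formal positive charge, and the methylene carbon C8 with a formal negative charge. The partner in each is a terminal alkyne, with the triple bond C4-C9 and a hydrogen on C9. Two new bonds form, C1-C4 and C8-C9, and no bond breaks; C4-C9 is a double bond in each product, and the ylide's triple bond to nitrogen is a double bond there too. The one change lies on C4, an atom that gains a bond: the methoxymethyl member carries a methoxymethyl group there, the isopropyl member an isopropyl group. Each product is a neutral five-membered ring of four carbons and one nitrogen, with two double bonds and the group on a ring carbon.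

One set of geometries, from B3LYP-D3(BJ)/def2-SVP, serves both levels; which barrier is the lower is said only for gaps over 1.0 kcal/mol; for either member a barrier is the height above the separated molecules; the numbers compared are electronic energies in the gas phase. The methoxymethyl member's barrier stands at 4.7 kcal/mol and the isopropyl member's at 7.2 kcal/mol at B3LYP-D3(BJ)/def2-SVP; the gap is 2.5 kcal/mol, and the lower barrier is the methoxymethyl member's. At B3LYP-D3(BJ)/def2-TZVP the calculation gives 6.0 kcal/mol for the methoxymethyl member and 8.7 kcal/mol for the isopropyl member; the methoxymethyl member's is the lower by 2.7 kcal/mol. The methoxymethyl member's barrier moves by +1.3 kcal/mol from B3LYP-D3(BJ)/def2-SVP to B3LYP-D3(BJ)/def2-TZVP, the isopropyl member's by +1.5 kcal/mol; with its sign, as the isopropyl member's barrier less the methoxymethyl member's, the gap reads +2.5 kcal/mol and then +2.7 kcal/mol: a move of 0.2 kcal/mol. Over 242 counted pairs, made of 245 reactions of this class, by size, the median move is 1.6 kcal/mol for a barrier and 0.2 kcal/mol for a gap, and eight gaps of ten move by 0.6 kcal/mol or less; taken over the 167 pairs whose gap is called at B3LYP-D3(BJ)/def2-SVP: the same order at B3LYP-D3(BJ)/def2-TZVP in 149, the other order in none, too close to call in 18; this pair is among those counted. If a further pair of this class is in question, carry the gap over from B3LYP-D3(BJ)/def2-SVP to B3LYP-D3(BJ)/def2-TZVP unchanged and allow 0.6 kcal/mol, which covers eight cases of ten; a single barrier is another matter: its median move, 1.6 kcal/mol, is at least twice the gap's, 0.2 kcal/mol; these numbers leave aside how near either level comes to the truth. For this pair the gap's move is 0.2 kcal/mol: within the 0.6 kcal/mol that covers eight cases of ten; the methoxymethyl member has the lower barrier at B3LYP-D3(BJ)/def2-SVP and at B3LYP-D3(BJ)/def2-TZVP alike: the order holds.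

How often such an estimate holds was counted on some computed cases of the class; for further cases it may hold less often.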